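The question: how does the step `COC(=O)C[C:9]1=[CH:4][C@@H:3]2O[C@H:1]1[CH:5]=[CH:2]2>>COC(=O)C[C:9]#[CH:4].o1[cH:3][cH:2][cH:5][cH:1]1` run, how high is its barrier, and in what order do its bonds change?

The left side is a bicyclic ether. C1 and C3 are its two bridgeheads, and each carries one hydrogen and the bridging oxygen. C9 carries a methylene group, and that methylene group leads on to the methyl ester. C4 carries only a hydrogen, and C9-C4 is a double bond. C5 and C2 each carry a hydrogen and are joined by the other double bond of the skeleton. C1 is bonded to C9 and C5, and C3 is bonded to C4 and C2. The side chain therefore sits on the carbon bonded to C1, and the neighbour of C3 has only a hydrogen.

As drawn, from left to right, this step is a retro-Diels-Alder loss of an alkyne from a 7-oxanorbornadiene to a furan.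

Two bonds must break for this: C3-C4 and C1-C9. On the right, C9-C4 is drawn as a triple bond, and it belongs to the alkyne, which keeps the methylene group and the ester. The furan on the right is a five-membered ring with one oxygen. Its carbons are C1, C5, C2 and C3.

The two bonds that must break end at different carbons, one with the side chain and one with hydrogen. Three things stay open. How high is the barrier? Where along the path does the transition state lie? Do C3-C4 and C1-C9 change together, or does one go before the other?

The path can now be followed from the reactant end. What follows is electronic energy at B3LYP-D3(BJ)/def2-SVP in the gas phase wherever nothing else is named, with each barrier counted from the minimum at the reactant end of the path. Also, the bond orders are of Wiberg's kind, in the IAO basis.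

Look at the two bonds that tie C4 and C9 to the bridgeheads. At 1% of the stretch of the path in which the bonds change the electronic energy at B3LYP-D3(BJ)/def2-SVP in the gas phase is 5.0 kcal/mol above the minimum at the reactant end of the path, with C3-C4 at 1.64 Å (bond order 0.92), C1-C9 at 1.65 Å (0.90).

The next place to look is the saddle point of the path, and the question there is its position. The transition state comes at 51% of the stretch of the path in which the bonds change, and judged by how far the bond changes have come, the transition state is central. The climb to this saddle point comes out as a barrier of 36.3 kcal/mol in electronic energy above the minimum at the reactant end of the path at B3LYP-D3(BJ)/def2-SVP in the gas phase. Beside it stands a barrier of 41.9 kcal/mol in electronic energy above the minimum at the reactant end of the path at ωB97M-V/def2-TZVP//B3LYP-D3(BJ)/def2-SVP in the gas phase.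

What of the two breaking bonds? Does one run on while the other waits? Along the path C1-C9 and C3-C4 change together. C1-C9 is half changed at 44% of the stretch of the path in which the bonds change, and C3-C4 is half changed at 46% of that stretch. C1-C9 and C3-C4 are about equally far along at the transition state. The path runs in one stage.

Past the saddle point, the same two bonds are again what to look at. How long are they there, and what bond orders remain?

At 75% of the stretch of the path in which the bonds change the electronic energy at B3LYP-D3(BJ)/def2-SVP in the gas phase is 29.6 kcal/mol above the minimum at the reactant end of the path, with C3-C4 at 2.37 Å (bond order 0.15), C1-C9 at 2.43 Å (0.13).

The point at 75% of that stretch is not the path's end: its energy stands 22.5 kcal/mol above the minimum at the product end of the path. The step carries a 7.1 kcal/mol reaction energy in electronic energy between the minima at the two ends of the path at B3LYP-D3(BJ)/def2-SVP in the gas phase.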